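Start with the frontier orbitals of the two molecules in this step, and give the molecules their names straight away. Partner A is `[F:3][C:5][Cl:6]`, which bears F3, C5 and Cl6, and partner B is `C[SiH:1](C)c1ccccc1`, which bears Si1 and H1. Partner A has the HOMO of partner A at -7.6 eV at B3LYP-D3(BJ)/def2-SVP and the LUMO of partner A at -3.0 eV at B3LYP-D3(BJ)/def2-SVP. Partner B has the HOMO of partner B at -6.9 eV at B3LYP-D3(BJ)/def2-SVP and the LUMO of partner B at -0.5 eV at B3LYP-D3(BJ)/def2-SVP. Which pairing of filled and empty orbital lies closer? The gap from the HOMO of partner A to the LUMO of partner B at B3LYP-D3(BJ)/def2-SVP, 7.1 eV, is larger than the gap from the HOMO of partner B to the LUMO of partner A at B3LYP-D3(BJ)/def2-SVP, 3.9 eV.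

Now the whole step as drawn: `[F:3][C:5][Cl:6].C[SiH:1](C)c1ccccc1>>C[Si:1](C)(c1ccccc1)[C@@H:5]([F:3])[Cl:6]`. As drawn, from left to right, this step is an insertion of a singlet carbene into the Si-H bond of a hydrosilane.

Reading the drawing: C5 carries F3 and Cl6 and nothing else on the left side. Si1 carries two methyl groups, a phenyl ring and H1. On the right, C5 is bonded to Si1 and to the former H1 as well, so two bonds form, C5-Si1 and C5-H1, and one breaks, Si1-H1. All three changes touch the same three atoms. Open points to keep in mind: does the path stop at an intermediate, where does the saddle point lie between the two ends, and which partner gives up electrons on the way there?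

How long are the three bonds at the saddle point? The optimised structure has 2.36 Å for C5-Si1 and 1.68 Å for C5-H1 and 1.55 Å for Si1-H1 at the transition state. For comparison, there is Si1-H1 at 1.50 Å at the reactant end of the path. The two new bonds settle at C5-Si1 at 1.93 Å at the product end of the path and C5-H1 at 1.10 Å.

Bond orders come next: the bond orders are of Wiberg's kind, in the IAO basis and the charges are IAO charges, at B3LYP-D3(BJ)/def2-SVP. How far has each bond come? The saddle point carries a C5-Si1 bond order of 0.30 at the transition state, a C5-H1 bond order of 0.34 and an Si1-H1 bond order of 0.58. The bonds from C5 to its two halogens are drawn single on both sides, and here they stand at an F3-C5 bond order of 1.07 and a C5-Cl6 bond order of 1.09. On average the three forming and breaking bonds stand at 35% of their change in bond order, and this is an early transition state. At the transition state, C5-H1 and Si1-H1 are about equally far along. As for an intermediate, the path runs in one stage.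

Which partner gives up electrons? Take the atoms one at a time, each reactant value beside its saddle point value. The carbon has C5 with a charge of 0.10 e at the reactant end of the path and C5 with a charge of 0.01 e at the transition state. The silicon has Si1 with a charge of 0.95 e at the reactant end of the path and Si1 with a charge of 1.04 e at the transition state. The migrating hydrogen has H1 with a charge of -0.16 e at the reactant end of the path and H1 with a charge of -0.06 e at the transition state.

What does it cost to bend each partner into shape? The electronic distortion energy of partner B at B3LYP-D3(BJ)/def2-SVP in the gas phase, 4.6 kcal/mol, is larger than that of partner A, 0.8 kcal/mol. Once both are bent, there is an electronic interaction energy of -3.8 kcal/mol between the two distorted partners at the transition state at B3LYP-D3(BJ)/def2-SVP in the gas phase.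

Now the height of the step. Energies are given in free energy (harmonic, 1 atm) at ωB97M-V/def2-TZVP//B3LYP-D3(BJ)/def2-SVP in the gas phase and a barrier is counted from the complex of the two partners, unless something else is named. In the calculation, level after level on the same structures (the saddle point and the minima on both sides, from B3LYP-D3(BJ)/def2-SVP), the barrier in free energy (harmonic, 1 atm) above the complex of the two partners in the gas phase reads 8.7 kcal/mol at B3LYP-D3(BJ)/def2-SVP, 8.3 kcal/mol at M06-2X/6-311+G(d,p), 9.9 kcal/mol at ωB97X-D/6-311+G(d,p), 10.4 kcal/mol at ωB97X-D/def2-SVP and 9.7 kcal/mol at ωB97M-V/def2-TZVP.

Where does the step end? The calculation gives a reaction energy that comes to -62.2 kcal/mol in free energy (harmonic, 1 atm) between the minima at the two ends of the path at ωB97M-V/def2-TZVP//B3LYP-D3(BJ)/def2-SVP in the gas phase.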